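Study notes on two cycloadditions. The tert-butyl member: `C[C:6](C)=[S+:9][O-:3].CC(C)(C)[C:1]#[CH:5]>>CC(C)(C)[C:1]1=[CH:5][C:6](C)(C)[S:9][O:3]1` The methyl member: `C[C:6](C)=[S+:9][O-:3].C[C:1]#[CH:5]>>C[C:6]1(C)[S:9][O:3][C:1](C)=[CH:5]1`

As drawn, from left to right, either reaction is a 1,3-dipolar cycloaddition of a sulfine (a thiocarbonyl oxide) to an alkyne.

Same in both: the sulfine. C6 carries two methyl groups and is double-bonded to S9, and S9 carries O3, with a positive charge drawn on S9 and a negative one on O3. The partner in each member is a terminal alkyne: a triple bond joins C1 and C5, C5 carries a hydrogen, and C1 carries the group that varies. The bond changes are the same as well. Two bonds form, C6-C5 and O3-C1. Nothing breaks as drawn. C6-S9 drops to a single bond, and C5-C1 goes from a triple bond to a double bond.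

The one difference is the group on C1: tert-butyl in the tert-butyl member, methyl in the methyl member. It sits directly on a reacting atom. C1 is the alkyne carbon that bonds to O3. C5, the carbon that bonds to C6, has only its hydrogen. Each product is a ring of five atoms, running O3, S9, C6, C5, C1 and back to O3. C6 keeps its two methyl groups, C5 keeps its hydrogen, and C1 keeps the group of its member.

For either member a barrier is the height above the separated molecules; no structure is optimised anew in the solvent model: the geometries are the gas-phase ones; a gap is called only where it is larger than 1.0 kcal/mol; every barrier below is an electronic energy at B3LYP-D3(BJ)/def2-SVP. In the gas phase one finds a barrier of 12.0 kcal/mol for the tert-butyl member and of 14.2 kcal/mol for the methyl member: the tert-butyl member has the lower barrier, by 2.2 kcal/mol. The barriers in a conductor-like polarizable continuum model of toluene are 14.1 kcal/mol for the tert-butyl member and 16.1 kcal/mol for the methyl member: the tert-butyl member has the lower barrier, by 2.0 kcal/mol. The barriers move by +2.1 kcal/mol for the tert-butyl member and by +1.9 kcal/mol for the methyl member between the gas phase and the conductor-like model of toluene; the gap between the two, counted as the methyl member's barrier less the tert-butyl member's, changes from +2.2 kcal/mol to +2.0 kcal/mol, by 0.2 kcal/mol. Over 562 counted pairs, made of 457 reactions of this class, the median size of a barrier's move is 1.6 kcal/mol, that of a gap's move 0.2 kcal/mol; 0.5 kcal/mol or less is the move of eight gaps in ten; the order that is called in the gas phase, in 276 pairs, stands in the conductor-like model of toluene in 243, is turned round in none and is too close to call in 33; the count takes in this pair too. If a further pair of this class is in question, what the gap is in the gas phase serves as the estimate in the conductor-like model of toluene, and eight of ten stay within 0.5 kcal/mol of that; a single barrier is another matter: its median move, 1.6 kcal/mol, is at least twice the gap's, 0.2 kcal/mol; none of these numbers says how accurate the continuum model is. Worked on this pair: a move of 0.2 kcal/mol, within the allowance of 0.5 kcal/mol; the tert-butyl member has the lower barrier in the gas phase and in the conductor-like model of toluene alike: the order holds.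

How often such an estimate holds was counted on some computed cases of the class; for further cases it may hold less often.

Oxidised sulfur needs a larger basis than def2-SVP. Outside that comparison, on the same geometries, the more reliable ωB97M-V/def2-TZVP gives gas-phase barriers of 22.3 kcal/mol for the tert-butyl member and 23.6 kcal/mol for the methyl member.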